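Start with the drawing: `CC(C)C/[CH:3]=[CH:7]/[CH2:6][SiH:9](C)C>>CC(C)C[C@H:3]([CH:7]=[CH2:6])[SiH:9](C)C`. On the left, C6 is a methylene carbon bearing the silicon atom Si9, which carries two methyl groups and one hydrogen. C6 is bonded to C7, and C7 is joined by a double bond to C3, which carries an isobutyl chain. On the right, Si9 keeps its two methyl groups and its hydrogen but is bonded to C3, and C7 and C6 make up a terminal double bond. As drawn, from left to right, this step is a 1,3-silyl shift of an allylsilane. What has to change? The Si9-C3 bond forms, the Si9-C6 bond breaks, C6-C7 rises to a double bond and C7-C3 drops to a single bond.

A sceptic stops here and asks what the word barrier means for this one saddle point. Which kind of energy is meant? Counted from which point? At which level of theory? And how much does the number depend on each of those choices?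

A number needs its terms, and here barriers are counted from the reactant at its lowest located minimum; unless something else is named they are given in electronic energy, in the gas phase, at ωB97M-V/def2-TZVP//B3LYP-D3(BJ)/def2-SVP. So how high is the saddle point? The calculation gives this step a 48.9 kcal/mol barrier in electronic energy above the reactant at its lowest located minimum at ωB97M-V/def2-TZVP//B3LYP-D3(BJ)/def2-SVP in the gas phase.

Is bare electronic energy all that has to be known? Zero-point energy is the vibrational energy that a molecule keeps even in its lowest quantum state. Counting it, the step has a 47.7 kcal/mol barrier in electronic energy with zero-point energy above the reactant at its lowest located minimum at ωB97M-V/def2-TZVP//B3LYP-D3(BJ)/def2-SVP in the gas phase. Enthalpy is the next thing to check, and there the saddle point has a 47.4 kcal/mol barrier in enthalpy above the reactant at its lowest located minimum at ωB97M-V/def2-TZVP//B3LYP-D3(BJ)/def2-SVP in the gas phase.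

Free energy still holds choices of its own, so each one needs asking about. The computed starting point is a 48.9 kcal/mol barrier in free energy (harmonic, 1 atm) above the reactant at its lowest located minimum at ωB97M-V/def2-TZVP//B3LYP-D3(BJ)/def2-SVP in the gas phase. Does the standard state matter? Its other choice comes with a 48.9 kcal/mol barrier in free energy (harmonic, 1 M) above the reactant at its lowest located minimum at ωB97M-V/def2-TZVP//B3LYP-D3(BJ)/def2-SVP in the gas phase. And the low modes? Their separate treatment brings a 48.4 kcal/mol barrier in free energy (low modes after Grimme, 1 atm) above the reactant at its lowest located minimum at ωB97M-V/def2-TZVP//B3LYP-D3(BJ)/def2-SVP in the gas phase. That treatment at the other standard state carries a 48.4 kcal/mol barrier in free energy (low modes after Grimme, 1 M) above the reactant at its lowest located minimum at ωB97M-V/def2-TZVP//B3LYP-D3(BJ)/def2-SVP in the gas phase.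

One question remains about the number itself: what happens when the geometries stay and the method is exchanged? Keeping the structures of the saddle point and of the minima on both sides as B3LYP-D3(BJ)/def2-SVP gave them, the barrier in electronic energy above the reactant at its lowest located minimum in the gas phase is 51.3 kcal/mol at B3LYP-D3(BJ)/def2-SVP, 51.1 kcal/mol at B3LYP-D3(BJ)/6-31G(d), 48.9 kcal/mol at M06-2X/6-311+G(d,p), 47.7 kcal/mol at M06-2X/def2-TZVP and 48.9 kcal/mol at ωB97M-V/def2-TZVP. How far does each alternative stand from the level that produced those geometries? Taking them one at a time, set against B3LYP-D3(BJ)/def2-SVP, B3LYP-D3(BJ)/6-31G(d)//B3LYP-D3(BJ)/def2-SVP moves the barrier, counted from the reactant at its lowest located minimum, by 0.2 kcal/mol, which counts as about the same, both in electronic energy in the gas phase. Next, set against B3LYP-D3(BJ)/def2-SVP, M06-2X/6-311+G(d,p)//B3LYP-D3(BJ)/def2-SVP lowers the barrier, counted from the reactant at its lowest located minimum, by 2.4 kcal/mol, both in electronic energy in the gas phase. Then, set against B3LYP-D3(BJ)/def2-SVP, M06-2X/def2-TZVP//B3LYP-D3(BJ)/def2-SVP lowers the barrier, counted from the reactant at its lowest located minimum, by 3.6 kcal/mol, both in electronic energy in the gas phase.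

Where does the step lead? The path ends on a reaction energy in electronic energy between the minima at the two ends of the path at ωB97M-V/def2-TZVP//B3LYP-D3(BJ)/def2-SVP in the gas phase that comes to 4.1 kcal/mol. The path also shows a reaction energy in electronic energy between the minima at the two ends of the path at B3LYP-D3(BJ)/def2-SVP in the gas phase that comes to 4.1 kcal/mol.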